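The bonds to be made and broken can be read from the labelled reaction `CC(=O)[C:3]1=[CH:2][CH:7]=[CH:1][C@H:9]1[Si:4](C)(C)C>>CC(=O)[C:3]1=[CH:9][C@H:1]([Si:4](C)(C)C)[CH:7]=[CH:2]1`: Si4-C1 forms and Si4-C9 breaks. The step drawn here, read from left to right, is a [1,5]-sigmatropic shift of a silyl group around a cyclopentadiene ring. The reactant is built on a five-membered carbon ring whose atoms run C3, C2, C7, C1, C9 and back to C3. Two ring bonds are drawn double, C2-C3 and C1-C7, and the single bond C7-C2 joins them. C9 is the one saturated ring carbon and a stereocentre as drawn: it bears a hydrogen and the trimethylsilyl group, whose silicon atom is Si4, and its ring neighbours are C3 and C1. C3 carries the acetyl group, attached through the carbonyl carbon, and bears no hydrogen. C2, C7 and C1 each bear one hydrogen. The atom that receives the silicon, C1, is the ring neighbour of C9 on the side away from the acetyl-bearing carbon. Around the ring, the four remaining changes are all changes of bond order: C1-C7 drops to a single bond, and so does C2-C3, while C9-C3 rises to a double bond, and so does C7-C2. In the product, C1 is the saturated ring carbon and the stereocentre, bearing a hydrogen and the trimethylsilyl group, and C9 bears a hydrogen alone. The acetyl group stays on C3, which is now doubly bonded to C9. Counted from the reactant at its lowest located minimum: electronic energies, gas phase, geometries from B3LYP-D3(BJ)/def2-SVP throughout. 11.3 kcal/mol at M06-2X/def2-TZVP, 12.1 kcal/mol at ωB97M-V/def2-TZVP: this step's barrier moves by +0.8 kcal/mol between the two. Among the 212 steps of its class computed alike the median move is +1.0 kcal/mol; between +0.7 kcal/mol and +1.1 kcal/mol lie eight of ten: this step lies inside that span. What to allow for on a next step of this class computed alike: 0.3 kcal/mol around the barrier at M06-2X/def2-TZVP with the class's median added, as in eight of ten or more of these steps. For this step too the sum came within the allowance: 12.3 kcal/mol, 0.2 kcal/mol from its barrier at ωB97M-V/def2-TZVP.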